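Student: What does the pyridone do to the substrate in this step?

Tutor: At the saddle point, which atoms hold the two moving protons? Begin with the drawing: `c1cc(ccc1)O[C@@:8]([O-:7])(OC(C)(C)C)[NH2+:5][C@H](CS(=O)(=O)Cc1ccccc1)[C@H]1CC(=NO1)Br.c1c[c:1]([nH:4]cc1)=[O:6]>>c1ccc(O[C@:8](OC(C)(C)C)([OH:7])[NH:5][C@H](CS(=O)(=O)Cc2ccccc2)[C@@H]2ON=C(Br)C2)cc1.c1[n:4][c:1]([OH:6])ccc1`

What happens here is a proton relay by way of 2-pyridone which converts a zwitterionic tetrahedral adduct into the neutral one.

Look at the left side. C8 carries four neighbours: the tert-butoxy oxygen, the phenoxy oxygen, O7 and N5. O7 bears a formal negative charge and N5 a formal positive one, and H5 sits on N5. N5 also carries a carbon that bears a five-membered ring with a bromine on it and a methylene group joined to the sulfonyl group. In the pyridone, a six-membered ring, N4 bears H4, and C1 next to it holds O6 through a double bond.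

Now the right side. The former H4 sits on O7, the former H5 sits on O6, and N4 has lost its hydrogen. So O7-H4 and H5-O6 form, while N5-H5 and N4-H4 break. The pyridone gives up one proton at N4 and takes up another at O6, and both of these atoms are attached to C1.

That leaves two plain questions about the saddle point. Of the two breaking bonds, which is the longer there? N4-H4 in the transition state, 1.35 Å, is longer than N5-H5, 1.11 Å. And of the two forming bonds? H5-O6 in the transition structure, 1.46 Å, is longer than O7-H4, 1.15 Å.

How much bonding does each hydrogen share with its two neighbours? Wiberg bond orders are those of GFN2-xTB. Around H4 the saddle point shows O7-H4 with a bond order of 0.50 in the transition state and N4-H4 with a bond order of 0.37. Around H5 it shows N5-H5 with a bond order of 0.68 and H5-O6 with a bond order of 0.21. The two heavy-atom bonds beside these hydrogens come to C8-O7 with a bond order of 1.14 and O6-C1 with a bond order of 1.36.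

How high is the barrier, and where does the step end?

The source of both geometries and energies is the neural network potential OrbMol v2. Values are gas-phase free energy (298 K, 1 atm, low modes after Grimme), measured from the minimum on the reactant side, unless noted; at the start of the path the molecules form a single complex.

The computation shows a 1.5 kcal/mol barrier. For the step as a whole there is a reaction energy that comes to -2.4 kcal/mol from one end of the path to the other, where the products remain together as one complex. One starting conformer stands behind the barrier. The potential mimics ωB97M-V/def2-TZVPD. The energy of the saddle point was lowered by three tenths of a kcal/mol, a shift fitted to DFT on steps of this kind.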